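The 2-fluorophenyl member is drawn as `C[C@H:3]1[C:9](=[O:2])[CH2:7][CH:8]=[C:4]1c1ccccc1F>>C/[CH:3]=[C:4](\c1ccccc1F)[CH:8]=[CH2:7].[C-:9]#[O+:2]`, and the bromo member as `C[C@H:3]1[C:9](=[O:2])[CH2:7][CH:8]=[C:4]1Br>>C/[CH:3]=[C:4](\Br)[CH:8]=[CH2:7].[C-:9]#[O+:2]`.

The pair shown is made of two reactions of a single class: each time, from left to right as drawn, a cheletropic loss of carbon monoxide from a cyclic ketone to a diene.

The single change between the two structures is the group on C4: a 2-fluorophenyl ring in the 2-fluorophenyl member, a bromine atom in the bromo member. The left-hand side of each reaction is one molecule, a five-membered cyclic ketone bearing a methyl group. In this ring the carbonyl carbon C9, with its oxygen O2, is bonded to C3 and to C7, and C8 and C4 are joined by a double bond. The right-hand side of each reaction is two molecules: an open-chain diene with the methyl group on C3, and carbon monoxide, made up of C9 and O2. In both members C3-C9 and C7-C9 break. C3-C4 rises to a double bond, C8-C7 rises to a double bond, and C4-C8 drops to a single bond. C9-O2 is a double bond on the left-hand side and a triple bond on the right-hand side. The changed group sits directly on an atom whose bonds change: on the left-hand side on C4, the ring carbon bonded to C8 and to C3, which bears one of the broken bonds; on the right-hand side on C4 of the diene, an inner carbon of its chain.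

The reaction energies compared come from the single level B3LYP-D3(BJ)/def2-SVP, for the gas phase; lower means more negative or less positive, and a lower member is named only where the two differ by more than 1.0 kcal/mol; for both members the reaction energy is taken between the separate, relaxed molecules of the two sides, right-hand side less left-hand side; the structures of reactants and products were optimised once, at B3LYP-D3(BJ)/def2-SVP, and their harmonic frequencies come from that level too; free energy is meant at 298.15 K, with each molecule as an ideal gas at 1 atm; two product molecules have more free motion than the one reactant had, and only the free energy counts that gain of entropy.

The 2-fluorophenyl member's reaction energy in electronic energy amounts to 30.4 kcal/mol, the bromo member's to 27.3 kcal/mol, so that the bromo member lies 3.1 kcal/mol lower.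

For the reaction energy in free energy the calculation returns 15.2 kcal/mol for the 2-fluorophenyl member and 11.9 kcal/mol for the bromo member, so that the bromo member lies 3.3 kcal/mol lower.

The difference, the bromo member's reaction energy less the 2-fluorophenyl member's, is what a formal exchange would cost or give: the bromo member's reaction forwards together with the 2-fluorophenyl member's backwards.

As the kind of energy changes, the 2-fluorophenyl member's reaction energy shifts by -15.2 kcal/mol, the bromo member's by -15.4 kcal/mol; the difference between the two changes by 0.2 kcal/mol, from -3.1 kcal/mol to -3.3 kcal/mol.

From 264 reactions of this class 320 pairs were formed and counted: this change of the kind of energy shifts a reaction energy by 14.8 kcal/mol and the difference within a pair by 0.3 kcal/mol, median sizes; in eight pairs out of ten the difference changes by at most 0.7 kcal/mol; a lower member is named in electronic energy in 192 pairs; in free energy that member stays lower in 163, gives way in none, and the call is too close in 29; this pair was itself counted for the class.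

On a further pair from this class, the difference in electronic energy serves as the estimate in free energy, to within 0.7 kcal/mol eight times out of ten; the ranking is kept in 163 of 192 ranked pairs; one reaction energy alone shifts by 14.8 kcal/mol in the median, at least double the 0.3 kcal/mol of a difference; agreement between the two settings is counted; the accuracy of the harmonic treatment is a separate matter.

In this pair the difference changes by 0.2 kcal/mol, within the rule's 0.7 kcal/mol; the bromo member stays the lower member, in electronic energy and in free energy.

How often such an estimate holds was counted on some computed cases of the class; for further cases it may hold less often.

With the geometries unchanged, a better level, ωB97M-V/def2-TZVP, gives electronic reaction energies of +25.1 kcal/mol for the 2-fluorophenyl member and +23.2 kcal/mol for the bromo member.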